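Student: Which bonds change in this step, and what can I carry from it to a further step of its kind?

Tutor: Begin with the groups on the reacting atoms in the drawing: `CC(C)(C)[C:1]#[CH:4].Br[B:3](Br)[Br:2]>>CC(C)(C)/[C:1](=[CH:4]/[Br:2])[B:3](Br)Br`. As drawn, from left to right, this step is a haloboration of an alkyne, boron and the halogen adding to one side over four centres. Two molecules stand on the left. One is a terminal alkyne, tert-butylacetylene. Its C1 carries the tert-butyl group, and its C4, at the open end of the triple bond, carries one hydrogen. The other molecule is boron tribromide. Its B3 holds three bromine atoms, and one of them is labelled Br2. One molecule stands on the right, a bromoalkene with a boron group on its inner carbon. There C1 carries the tert-butyl group and B3, and B3 holds two bromine atoms. C4 carries Br2 and its hydrogen. Two bonds are new on the product side, C1-B3 and C4-Br2. One bond is gone, B3-Br2: Br2 passes from B3 to C4. The triple bond between C1 and C4 is drawn as a double bond in the product. Across that double bond, as drawn, the tert-butyl group on C1 and Br2 on C4 stand trans to each other.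

Only the level of the energy changes: the geometries are those of B3LYP-D3(BJ)/def2-SVP; by reaction energy is meant the difference between the separate, relaxed molecules of the two sides; all energies are electronic energies in the gas phase. At B3LYP-D3(BJ)/def2-SVP this step's reaction energy is -22.2 kcal/mol; at ωB97M-V/def2-TZVP it is -18.5 kcal/mol, a shift of +3.7 kcal/mol. Over 62 counted steps of this class, the shift has a median of +3.8 kcal/mol, eight of ten from +2.6 kcal/mol to +4.3 kcal/mol; this step, one of those counted, lies inside that span. With a further step of this class in hand, add 3.8 kcal/mol to its reaction energy at B3LYP-D3(BJ)/def2-SVP to estimate the one at ωB97M-V/def2-TZVP, usually to within 1.2 kcal/mol, that span's farthest reach from its median; what the margin covers is the shift's spread among the counted steps, not the error of either level. Worked on this step, -22.2 kcal/mol plus 3.8 kcal/mol makes -18.4 kcal/mol, against -18.5 kcal/mol at ωB97M-V/def2-TZVP, a gap of 0.1 kcal/mol, inside the margin.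

How often such an estimate holds was counted on some computed cases of the class; for further cases it may hold less often.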